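What does it cost to form the one new bond in this step? The reaction as drawn is `[CH:8](COc1[c:9]cc([C@@H](CC)[C@H](c2ccc(cc2)O)CC)nc1)=[CH2:5]>>c1(ccc(cc1)[C@@H]([C@H](CC)c1c[c:9]2c(cn1)OC[CH:8][CH2:5]2)CC)O`. This is a six-membered ring closure by an aryl radical on an allyl group.

In the reactant, C9 is a ring carbon with an open valence and no hydrogen, in a six-membered ring that also holds a nitrogen atom. Its neighbour in the ring bears the oxygen of the allyl ether, and that oxygen is joined through a methylene group to C8, which is doubly bonded to the terminal methylene carbon C5. The side chain with its hydroxyphenyl group is joined to the ring carbon two bonds from C9.

One bond forms, C5-C9, and C5-C8 becomes a single bond; in the product the open valence stands on C8. How far apart are C5 and C9 in the transition structure, and how much has C5-C8 stretched there? The double bond gives a reference: C5-C8 at 1.32 Å at the path's reactant end. The calculation locates C5-C9 at 2.31 Å in the transition structure, with a C5-C8 distance of 1.35 Å at the transition state. The closed ring carries C5-C9 at 1.51 Å in the path's last minimum and C5-C8 at 1.48 Å at the product end of the path.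

Both geometries and energies were produced by OrbMol v2 (a neural network potential). For the energies, barriers count from the reactant-side minimum, in gas-phase electronic energy. How high is the climb to that saddle point? The step faces a barrier that comes to 6.5 kcal/mol. And where does the step finish? Its balance is a -38.4 kcal/mol reaction energy from the first minimum to the last. The path started from a single initial conformer. The potential mimics ωB97M-V with def2-TZVPD.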